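`[CH:9]#[N+:2][O-:8].CO[C:3]1=[CH:7]CCCC1`

Two bonds have to form in this step, C9-C7 and O8-C3, and none is drawn as breaking: C9 and O8 are the two ends of the common partner `[CH:9]#[N+:2][O-:8]`, while C7 and C3 are the two carbons of a ring double bond. C7-C3 drops to a single bond, and C9-N2 drops from a triple to a double bond. The two reactions differ in one group on C3: the methoxy member starts from `CO[C:3]1=[CH:7]CCCC1`, the acetyl member from `CC(=O)[C:3]1=[CH:7]CCCC1`. The group stands directly on a reacting atom: C3 is one end of the new bond O8-C3, and its neighbour C7 is one end of the new bond C9-C7. What does the exchange do to the barrier? And what does it do at each of the two forming bonds?

Energies are given in electronic energy at ωB97M-V/def2-TZVP//B3LYP-D3(BJ)/def2-SVP in the gas phase, unless something else is named, and a barrier is counted from the separated molecules. In the calculation, from the methoxy member to the acetyl member the barrier in electronic energy above the separated molecules at ωB97M-V/def2-TZVP//B3LYP-D3(BJ)/def2-SVP in the gas phase goes down by 2.9 kcal/mol, from 17.4 kcal/mol to 14.5 kcal/mol.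

Now the transition states. Bond orders are Wiberg bond orders in the IAO basis, at B3LYP-D3(BJ)/def2-SVP. The group stands on C3. The next bond to ask about is O8-C3, and the question is how long it is in each member. In the optimised structures, O8-C3 at the transition state of the methoxy member, 2.79 Å, is longer than that bond at the transition state of the acetyl member, 2.46 Å. What of C9-C7, and of the progress made by the two forming bonds? The two members are about the same in the C9-C7 distance and the mean share of their change in bond order that the two forming bonds have made, all at the transition state. Which bond has come further within each member? At the transition state of the methoxy member, C9-C7 is further along than O8-C3, and at the transition state of the acetyl member, C9-C7 is further along than O8-C3. How evenly do the two bonds change? The synchronicity at the transition state of the acetyl member, 0.68, is larger than that at the transition state of the methoxy member, 0.59. And where on the path do these saddle points stand? The transition state is early in both members.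

Both products carry a new five-membered ring of C3, C7, C9, N2 and O8. For the whole step, the reaction energy in electronic energy between the separate, relaxed molecules of the two sides at ωB97M-V/def2-TZVP//B3LYP-D3(BJ)/def2-SVP in the gas phase for the methoxy member, -51.8 kcal/mol, is lower than that for the acetyl member, -47.6 kcal/mol. How far does the comparison of barriers depend on the level? The barrier in electronic energy above the separated molecules at B3LYP-D3(BJ)/def2-SVP in the gas phase for the acetyl member, 9.3 kcal/mol, is lower than that for the methoxy member, 10.9 kcal/mol. And the O8-C3 distance at the transition state, does it go along with the barrier here?

In this pair the lower barrier in electronic energy above the separated molecules at ωB97M-V/def2-TZVP//B3LYP-D3(BJ)/def2-SVP in the gas phase goes with the shorter O8-C3 distance at the transition state.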